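On seeing the structures the forecaster thought of the ring carbon that carries the ester oxygen. The step in question is `CO[CH2:6][C:8]1([O:1][C:5](SC)=[S:4])CCCC1>>CO[CH:6]=[C:8]1CCCC1.CS[C:5](=[O:1])[SH:4]`. As drawn, from left to right, this step is a Chugaev elimination.

What is drawn? In the reactant C8 belongs to a cyclopentane ring of five carbons and carries O1 and C6. C6 carries a methoxy group and H6. O1 is joined to C5, and C5 carries a methylthio group and the double bond to S4.

Which bonds change as drawn? The H6-S4 bond forms, while H6-C6 and C8-O1 break. C6-C8 rises to a double bond, O1-C5 rises to a double bond and C5-S4 drops to a single bond. The methylthio group on C5 and the methoxy group on C6 carry none of these drawn changes. One product is the alkene with the methoxy group on C6 and with C8 still in its ring. The other product holds C5, O1, S4 and H6 in one molecule.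

How hard should the step be? The forecaster pictured S4 as an internal base taking H6 from C6 as O1 lets go of C8. The forecaster reasoned that C8 is a tertiary carbon and that its bond to O1 should be weak. It reasoned that the alkyl groups on C8 should stabilise positive charge there as the bond stretches. The methoxy oxygen on C6 was thought to spread charge over the forming double bond. The forecaster thought that a double bond leaving the five-membered ring should pose no serious problem. The forecaster concluded that the barrier should lie below that of an unactivated secondary case.

What should the saddle point look like? The forecaster expected C8-O1 to be stretched well beyond a normal length. It reasoned that H6-S4 should still be noticeably longer than in a finished thiol. The forecaster judged that the transition state should be balanced between the two ends of the path, and that it should count as central.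

What length does C8-O1 reach? The calculation has C8-O1 at 1.47 Å at the reactant end of the path and C8-O1 at 2.34 Å at the transition state. The forecast of 2.10 Å for C8-O1 proved 0.24 Å too short.

The next distance is the one between the moving hydrogen and sulfur. The computed path has H6-S4 at 1.35 Å at the product end of the path and H6-S4 at 1.98 Å at the transition state. The forecast of 1.70 Å for H6-S4 proved 0.28 Å too short.

What of the bond that H6 leaves? The optimised structures have H6-C6 at 1.10 Å at the reactant end of the path and H6-C6 at 1.19 Å at the transition state. Also computed is an angle H6-C6-C8-O1 of 26° at the transition state, in the ring of six atoms formed by the reacting atoms.

How high does the path climb? Here the level is ωB97M-V/def2-TZVP//B3LYP-D3(BJ)/def2-SVP in the gas phase, energies are told in electronic energy and a barrier is measured from the minimum at the reactant end of the path, save where something else is named. For the whole step there is a reaction energy that comes to 7.0 kcal/mol between the minima at the two ends of the path, in electronic energy at ωB97M-V/def2-TZVP//B3LYP-D3(BJ)/def2-SVP in the gas phase. With the saddle point and the minima on both sides kept as optimised at B3LYP-D3(BJ)/def2-SVP, the barrier in electronic energy above the minimum at the reactant end of the path in the gas phase comes to 27.7 kcal/mol at B3LYP-D3(BJ)/def2-SVP, 35.4 kcal/mol at M06-2X/def2-TZVP, 30.6 kcal/mol at ωB97X-D/6-311+G(d,p), 33.9 kcal/mol at ωB97X-D/def2-SVP and 34.3 kcal/mol at ωB97M-V/def2-TZVP. The blind forecast of 33.0 kcal/mol for the barrier in electronic energy above the minimum at the reactant end of the path at ωB97M-V/def2-TZVP//B3LYP-D3(BJ)/def2-SVP in the gas phase proved 1.3 kcal/mol too low, which counts as a hit.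

How far has each bond come at the saddle point? By bond order is meant the Wiberg bond order in the IAO basis, by charge the IAO charge, at B3LYP-D3(BJ)/def2-SVP. The three bonds drawn as forming or breaking give H6-S4 with a bond order of 0.21 at the transition state, H6-C6 with a bond order of 0.68 and C8-O1 with a bond order of 0.15. Around the ring the calculation also has C6-C8 with a bond order of 1.21, O1-C5 with a bond order of 1.56 and C5-S4 with a bond order of 1.29. For the oxygen the charges are O1 with a charge of -0.30 e at the reactant end of the path and O1 with a charge of -0.48 e at the transition state. For the sulfur they are S4 with a charge of -0.22 e at the reactant end of the path and S4 with a charge of -0.27 e at the transition state.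

The remaining question is where the saddle point stands between the two ends. The path runs in one stage. Along the path C8-O1 changes before H6-S4, and along the path H6-C6 and H6-S4 change together. C8-O1 has covered 82% of the way to its product bond order at the transition state. By the same count, H6-C6 has covered 26% of the way to its product bond order, while H6-S4 has covered 21% of the way to its product bond order. The three forming and breaking bonds have made 43% of their change in bond order on average, with a synchronicity of 0.55 at the transition state. The blind forecast that the transition state would be central holds: the saddle point is central.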